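Take nothing on trust here; begin with what is drawn. `C#[C:8]/[C:2](=[C:3](/N)O)[NH2:5]>>C#[C:8][C:3](N)(O)[C-:2]=[NH2+:5]` is the first reaction, and `Oc1co[cH:7][n:9]1>>Oc1c[o+][c-:7][nH:9]1` is the second reaction. The two share no molecule, and each drawing has one species to the left of its arrow and one to the right.

Turn to the first reaction and ask what goes in. The reactant, `C#[C:8]/[C:2](=[C:3](/N)O)[NH2:5]`, is an open chain built round a carbon-carbon double bond between C2 and C3. C2 bears an amino group, whose nitrogen is N5, and an ethynyl group, attached through C8. C3 bears a further amino group and a hydroxyl group. The far end of the ethynyl group is a carbon with one hydrogen. Count the bonds to hydrogen and check the count: two on each amino group, one on the hydroxyl group, one on the alkyne end, six altogether.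

What changes? C3-C8 forms and C2-C8 breaks: the ethynyl group passes from C2 to its neighbour C3. C3-C2 drops to a single bond. C2-N5 rises to a double bond. In the product, `C#[C:8][C:3](N)(O)[C-:2]=[NH2+:5]`, C3 has four single bonds, to C8, to C2, to its amino nitrogen and to its hydroxyl oxygen. C2 is left with two neighbours, C3 and N5, and is drawn with a negative formal charge, while N5 carries the positive one. Every hydrogen has kept its place: the six bonds to hydrogen of the reactant are all there in the product, on the same atoms. At the saddle point C2, C3 and C8 form a ring of three, and N5 stands outside that ring.

The level is ωB97M-V/def2-TZVP on geometries from B3LYP-D3(BJ)/def2-SVP in the gas phase throughout; each barrier is counted from the minimum at the reactant end of the path. A frequency calculation at B3LYP-D3(BJ)/def2-SVP gives the zero-point and thermal terms; the temperature is 298.15 K. The barrier of the first reaction, kind by kind, in kcal/mol: 73.4 (electronic energy), 71.1 (with zero-point energy), 71.0 (enthalpy), 71.2 (free energy, harmonic, 1 atm), 71.2 (free energy, low modes after Grimme, 1 M).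

Now the second reaction, read with the same care. Its reactant, `Oc1co[cH:7][n:9]1`, is an oxazole with a hydroxyl group. The ring has five members: three carbons, one oxygen and one nitrogen. C7 is the carbon that lies between the ring oxygen and the ring nitrogen N9, and it bears H7. The hydroxyl group is attached to the carbon on the other side of N9, and the remaining ring carbon, next to the oxygen, bears one hydrogen. Three bonds to hydrogen can be counted: one in the hydroxyl group, one on that remaining ring carbon, one on C7.

C7-H7 breaks and N9-H7 forms: H7 passes from C7 to the neighbouring ring atom N9. The ring stays closed throughout, with the same atoms joined in the same sequence. In the product, `Oc1c[o+][c-:7][nH:9]1`, N9 bears the former H7, C7 has no hydrogen and is drawn with a negative formal charge, and the ring oxygen beside it is drawn with the positive one. The count of bonds to hydrogen is still three, but one of them now ends on nitrogen where it ended on carbon.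

The second reaction's barrier in kcal/mol: electronic energy 75.8; with zero-point energy 71.7; enthalpy 71.8; free energy (harmonic, 1 atm) 71.6; free energy (low modes after Grimme, 1 M) 71.6. A move of the standard state from 1 atm to 1 M changes neither free-energy barrier: one species goes in and one saddle point comes out in each reaction. The low modes' treatment after Grimme moves the first reaction's barrier by 0.0 and the second's by 0.0 kcal/mol in the last step, apart from the standard state.

Set the drawings side by side and sort what is alike from what is unlike. Alike: each reaction passes one group from a carbon to the atom next to it, with one bond that forms and one that breaks. Each leaves the carbon that gave up the group with two neighbours and a negative formal charge, and each puts a positive formal charge on a heteroatom bonded to that carbon. Unlike: the first reaction starts from an open chain with two amino groups, the second from a ring with none. The group that passes over is an ethynyl group, bound through carbon, in the first reaction and a single hydrogen in the second. The atom that receives it is a carbon in the first and a nitrogen in the second. The positive charge is drawn on nitrogen in the first product and on oxygen in the second. Read off the drawings alone, in the second reaction a hydrogen is among the atoms whose bonds form or break, in the first reaction none is; both start from one molecule and end as one.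

Ethynyl shift and hydrogen shift, put through the same calculation: adding zero-point energy moves the second reaction's barrier by -4.1 and the first reaction's by -2.3 kcal/mol: the second reaction's step is the lower by 1.8 kcal/mol. Hydrogen counts come next, six bonds in the open chain and three on the oxazole: above 2,500 cm-1 the first reaction has six modes in the reactant and six at the saddle point, the second three and two; in both the first count equals the number of bonds to hydrogen atoms. C7-H7 is the bond to hydrogen that breaks in the second reaction; of the two zero-point steps the modes above 2,500 cm-1 give -0.1 in the first reaction and -4.7 kcal/mol in the second, 4.6 kcal/mol apart, the lower in the second reaction; all other modes together give -2.2 in the first and +0.6 kcal/mol in the second. One drawing leaves every hydrogen where it was, the other moves one: the zero-point step is the lower where a hydrogen is among the atoms whose bonds form or break, as in 79 of 100 pairs of this kind. In the second reaction the bond to hydrogen that is being broken has lost its stiff stretch at the saddle point: that motion has become the way over the barrier; half a quantum of a stretch near 3,000 cm-1, some 4 kcal/mol, is no longer there to be paid. Held against other shifts of its build, the ethynyl migration is placed by count: among the 665 reactions from one molecule with no hydrogen among the atoms whose bonds form or break, whose changing bonds close a ring of three, the zero-point step has a median of -1.8 and its first and last tenth at -2.6 and -1.0 kcal/mol: the first reaction's, -2.3 kcal/mol, lies between these two tenths. The hydrogen shift on the oxazole ring gets its own yardstick: among the 624 reactions from one molecule, where a hydrogen goes from carbon to nitrogen, the zero-point step has a median of -3.9 and its first and last tenth at -4.9 and -3.1 kcal/mol: the second reaction's, -4.1 kcal/mol, lies between these two tenths. Finally, ethynyl shift beside hydrogen shift: in electronic energy the second reaction's barrier is the higher by 2.4 kcal/mol; in free energy (low modes after Grimme, 1 M) the two lie within 1.0 kcal/mol of each other: the gap has closed to within that mark.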